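Before trusting any picture of this reaction, look at what is drawn. The reactant `O=[S:6]1(=O)[CH2:1][CH:9]=[CH:8][C@H:4]1c1ccccc1F` is a five-membered ring that holds one sulfur atom, S6, and four carbon atoms. S6 bears two oxygen atoms outside the ring and is bonded inside it to C1 and to C4. C1 is a methylene group. C4 carries one hydrogen atom and a phenyl ring that has a fluorine atom next to the point of attachment. Across the ring from sulfur, C9 and C8 share the ring's double bond; C9 is joined to C1 and C8 to C4.

The products are `O=[S:6]=O` and `Fc1ccccc1/[CH:4]=[CH:8]\[CH:9]=[CH2:1]`. Sulfur leaves with its two oxygen atoms, so C1-S6 breaks and C4-S6 breaks. In the open chain that remains, C1-C9 rises to a double bond, C8-C4 rises to a double bond, and C9-C8 drops to a single bond. The two ends of the chain differ in what they carry: hydrogen atoms alone on C1, the fluorinated aryl group on C4.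

What has to be known? How many stages does the path have? Where on it does the transition state lie? How long are the two bonds to sulfur there, and what is left of them? How high is the barrier, and does a second level of theory give the same height? What remains between carbon and sulfur at the product end?

Two conventions must be fixed at the outset. For the bonds, by bond order is meant the Wiberg bond order in the IAO basis. For the energies, what follows is electronic energy at B3LYP-D3(BJ)/def2-SVP in the gas phase wherever nothing else is named, with each barrier counted from the minimum at the reactant end of the path.

The number of stages is the place to begin: the path has a single stage. As for the top of that path, the transition state lies at 50% of the stretch of the path in which the bonds change. By a second yardstick, judged by how far the bond changes have come, the transition state is central.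

The thing to look at in the molecule at the top is the pair of bonds from sulfur to its two ring carbons. There, 50% into the stretch of the path in which the bonds change, the electronic energy at B3LYP-D3(BJ)/def2-SVP in the gas phase stands at 18.2 kcal/mol above the minimum at the reactant end of the path; C1-S6 is 2.22 Å long (bond order 0.40), C4-S6 is 2.50 Å long (0.24). Each bond also has its own marker along the way: C4-S6 is half changed at 39% of the stretch of the path in which the bonds change, and C1-S6 is half changed at 52% of that stretch.

How high, then, is the climb? The path's own level yields a barrier of 18.2 kcal/mol in electronic energy above the minimum at the reactant end of the path at B3LYP-D3(BJ)/def2-SVP in the gas phase. A sceptic asks for a second opinion on the same geometries, and that one returns a barrier of 33.4 kcal/mol in electronic energy above the minimum at the reactant end of the path at ωB97M-V/def2-TZVP//B3LYP-D3(BJ)/def2-SVP in the gas phase.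

What is still open is the far end of the path, where sulfur dioxide and the diene part. The same two distances and their bond orders are the things to inspect there: 98% into the stretch of the path in which the bonds change, the electronic energy at B3LYP-D3(BJ)/def2-SVP in the gas phase stands at 7.5 kcal/mol above the minimum at the reactant end of the path; C1-S6 is 2.79 Å long (bond order 0.07), C4-S6 is 2.90 Å long (0.04).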